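How high is the barrier of this step in each of the two calculations, and what do I allow for on a next step of its kind?

Begin with the groups around the reacting atoms in `FC(F)(F)[C@@H:3]([CH:6]=[CH2:9])[O:4][C:2](C(Cl)(Cl)Cl)=[NH:5]>>FC(F)(F)/[CH:3]=[CH:6]\[CH2:9][NH:5][C:2](C(Cl)(Cl)Cl)=[O:4]`. C3 carries a trifluoromethyl group and a hydrogen, and it is the stereocentre of the reactant. C2 carries a trichloromethyl group. As drawn, from left to right, this step is a [3,3]-sigmatropic rearrangement of an allylic imidate to an amide (the Overman type).

Now walk through the reactant. A chain of six atoms runs through it: N5, C2, O4, C3, C6, C9. N5 carries one hydrogen and a double bond to C2. C2 holds O4 by a single bond, and O4 links to C3. C3 also holds the vinyl group, whose inner carbon is C6 and whose methylene end is C9, with a double bond between them. The two ends of the chain, N5 and C9, share no bond in the reactant.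

Six bonds change, and each can be read off by comparing the two sides. N5-C9 forms. O4-C3 breaks. C2-O4 rises to a double bond, and N5-C2 drops to a single bond. C3-C6 rises to a double bond, and C6-C9 drops to a single bond. At the saddle point the reacting atoms form a ring of six atoms, in a chair.

The product is an amide whose carbonyl carbon C2 keeps the trichloromethyl group. N5 now bears C9, a methylene carbon. The new double bond between C3 and C6 has the trifluoromethyl group on C3 and C9 on C6 drawn cis, and C3 has lost its stereocentre.

On geometries from B3LYP-D3(BJ)/def2-SVP throughout: electronic energies in the gas phase, with barriers from the reactant at its lowest located minimum. At B3LYP-D3(BJ)/def2-SVP this step's barrier is 36.0 kcal/mol, at B3LYP-D3(BJ)/def2-TZVP 36.0 kcal/mol: a move by 0.0 kcal/mol. In its class, 85 steps computed alike, the same change comes to -1.3 kcal/mol in the median and to between -2.3 kcal/mol and -0.1 kcal/mol in eight of ten: this step lies over the upper end of that span. The barrier at B3LYP-D3(BJ)/def2-SVP with the class's median added came within 1.2 kcal/mol of the barrier at B3LYP-D3(BJ)/def2-TZVP in eight of ten or more of these steps: allow for as much on a next step of the class. Tried on this step: 34.7 kcal/mol expected, 36.0 kcal/mol found at B3LYP-D3(BJ)/def2-TZVP: off by 1.3 kcal/mol, outside the allowance.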